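Which bonds change in the step `C[C:6](C)=[S+:8][O-:2].Fc1c(F)c(F)c([C:3]#[CH:4])c(F)c1F>>C[C:6]1(C)[S:8][O:2][CH:4]=[C:3]1c1c(F)c(F)c(F)c(F)c1F`, and how high is its barrier? In the sulfine `C[C:6](C)=[S+:8][O-:2]`, two methyl groups sit on C6, which bears no hydrogen. C6 is doubly bonded to S8, and S8 carries the formal positive charge. The other neighbour of S8 is O2, joined to it by a single bond as drawn, and O2 carries the formal negative charge. In the alkyne `Fc1c(F)c(F)c([C:3]#[CH:4])c(F)c1F`, C3 and C4 are joined by a triple bond. C3 bears a pentafluorophenyl group, a benzene ring with fluorine on each of its five free positions, two of them on the ring atoms next to the carbon attached to C3. C4 is the terminal carbon and bears one hydrogen. The step drawn here, read from left to right, is a 1,3-dipolar cycloaddition of a sulfine (a thiocarbonyl oxide) to an alkyne. The sulfine reacts through C6 and O2, with S8 between them, and the alkyne reacts through C3 and C4. Two bonds form. C6-C3 is a new bond between the carbon with the two methyl groups and the carbon with the pentafluorophenyl group. O2-C4 is a new bond between the oxygen and the carbon with the hydrogen. C6-S8 drops to a single bond. C3-C4, triple as drawn in the alkyne, is a double bond as drawn in the product. The formal charges on S8 and O2 are gone. The product `C[C:6]1(C)[S:8][O:2][CH:4]=[C:3]1c1c(F)c(F)c(F)c(F)c1F` holds a new five-membered ring of C6, S8, O2, C4 and C3, in which C6 bears its two methyl groups on a saturated carbon, and the double bond carries the hydrogen on C4 and the pentafluorophenyl group on C3. Geometries from B3LYP-D3(BJ)/def2-SVP; on them electronic energies in the gas phase, barriers from the separated molecules. At B3LYP-D3(BJ)/def2-SVP this step's barrier is 10.5 kcal/mol, at B3LYP-D3(BJ)/def2-TZVP 19.8 kcal/mol: a move by +9.3 kcal/mol. The 511 steps of its class computed alike show +8.2 kcal/mol in the median for that change, eight of ten between +6.9 kcal/mol and +9.8 kcal/mol: this step lies inside that span. A next step of this class computed alike: its barrier at B3LYP-D3(BJ)/def2-SVP plus the class's median, give or take 1.6 kcal/mol, is what to expect at B3LYP-D3(BJ)/def2-TZVP: it held in eight of ten or more of these steps. This step's own sum, 18.7 kcal/mol, misses its barrier at B3LYP-D3(BJ)/def2-TZVP by 1.1 kcal/mol: within the allowance.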